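I start with the ring of atoms in which the bonds change. The reaction as drawn is `C[C:3]#[N+:7][O-:5].CC[C:8]#[C:4]C>>CC[c:8]1[c:3](C)[n:7][o:5][c:4]1C`. I read the labels. C3, N7 and O5 sit in `C[C:3]#[N+:7][O-:5]`. C8 and C4 sit in `C[C:4]#[C:8]CC`. C3 carries a methyl group and is triply bonded to N7. N7 has a formal plus charge and O5 a formal minus charge. C8 carries an ethyl group, C4 a methyl group, and those two carbons are triply bonded. Now the new connections. Two bonds form: C3-C8 and O5-C4. Each one joins an end of one molecule to an end of the other. In the product `CC[c:8]1[c:3](C)[n:7][o:5][c:4]1C`, C3, N7, O5, C4 and C8 stand in one closed ring, and no formal charge remains. The step drawn here, read from left to right, is a 1,3-dipolar cycloaddition of a nitrile oxide to an alkyne. At the saddle point the reacting atoms form a ring of five atoms.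

I fix the geometry next. The saddle point and the minima on both sides were optimised at B3LYP-D3(BJ)/def2-SVP. Every other level here is a single point on those geometries. I have three questions. How high is the barrier at each level? What is the reaction energy at each? How large is the shift between levels?

I need a convention before any energy. Unless the sentence names something else, read every energy as electronic energy at B3LYP-D3(BJ)/def2-SVP in the gas phase and every barrier as measured from the separated molecules. I begin at the geometry's own level. The calculation puts the step at a barrier that comes to 13.1 kcal/mol in electronic energy above the separated molecules at B3LYP-D3(BJ)/def2-SVP in the gas phase. For the overall step it finds a reaction energy of -79.3 kcal/mol in electronic energy between the separate, relaxed molecules of the two sides at B3LYP-D3(BJ)/def2-SVP in the gas phase.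

Now I go to the next single point. What comes out? This single point yields a barrier that comes to 19.4 kcal/mol in electronic energy above the separated molecules at B3LYP/def2-SVP//B3LYP-D3(BJ)/def2-SVP in the gas phase. Its overall step comes out as a reaction energy of -72.3 kcal/mol in electronic energy between the separate, relaxed molecules of the two sides at B3LYP/def2-SVP//B3LYP-D3(BJ)/def2-SVP in the gas phase. I write the shift down. At B3LYP-D3(BJ)/def2-SVP, in electronic energy, the D3(BJ) dispersion term lowers the barrier, counted from the separated molecules, by 6.3 kcal/mol.

I turn to the next level. The level is PBE0-D3(BJ)/def2-TZVP. What is the barrier there? I get a barrier that comes to 15.4 kcal/mol in electronic energy above the separated molecules at PBE0-D3(BJ)/def2-TZVP//B3LYP-D3(BJ)/def2-SVP in the gas phase. The overall step stands at a reaction energy of -82.9 kcal/mol in electronic energy between the separate, relaxed molecules of the two sides at PBE0-D3(BJ)/def2-TZVP//B3LYP-D3(BJ)/def2-SVP in the gas phase. I note the shift. Going from B3LYP-D3(BJ)/def2-SVP to PBE0-D3(BJ)/def2-TZVP//B3LYP-D3(BJ)/def2-SVP, in electronic energy in the gas phase, raises the barrier, counted from the separated molecules, by 2.3 kcal/mol.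

One level is left: M06-2X/def2-TZVP. I ask the same questions again. The computed climb is a barrier that comes to 20.1 kcal/mol in electronic energy above the separated molecules at M06-2X/def2-TZVP//B3LYP-D3(BJ)/def2-SVP in the gas phase. For the overall step I have a reaction energy of -77.3 kcal/mol in electronic energy between the separate, relaxed molecules of the two sides at M06-2X/def2-TZVP//B3LYP-D3(BJ)/def2-SVP in the gas phase. I close with its shift. Going from B3LYP-D3(BJ)/def2-SVP to M06-2X/def2-TZVP//B3LYP-D3(BJ)/def2-SVP, in electronic energy in the gas phase, raises the barrier, counted from the separated molecules, by 7.0 kcal/mol.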